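A: Here is our structure: `[cH:4]1[c:8](cc(cc1)Cl)-[c:2]1n[nH][c:9](=[S:6])[n:3]1-[c:7]1[c:1]([F:11])ccc([cH:10]1)F`. Walk me in from the chlorine end.

B: The chlorine sits on a six-membered aromatic ring, and that ring joins through C8 to C2. C2 belongs to a five-membered ring holding three nitrogen atoms. Two of these follow C2 in sequence, the second carrying a hydrogen and bonded to C9, and C9 carries S6 through a double bond. The third, N3, completes the ring between C9 and C2.

A: And beyond N3?

B: N3 bonds to C7 of a second six-membered aromatic ring. That ring holds F11 on C1 and another fluorine one ring atom past C10.

A: Which motion are we following?

B: What happens here is a rotation about the bond that joins two aromatic rings, through the plane.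

A: Where do the numbers come from?

B: The source of the coordinates and energies is a neural network potential, OrbMol v2.

A: What stands around the axis?

B: Of the four atoms beside the axis, C2 bears an aryl ring, C9 bears a sulfur substituent, C1 bears a fluorine and C10 bears a hydrogen.

A: Which atoms meet as the rings pass through the plane?

B: In the flat form C2 lines up with C10, and C9 with C1.

A: How far does the axis turn, and what happens to its bond length?

B: The twist about N3-C7 is about 75° in the form it leaves, 8° at the saddle and about 75° in the form it reaches. The torsion angle C2-N3-C7-C1 measures 171° at the saddle. N3-C7 runs from 1.42 Å through 1.44 Å at the saddle to 1.42 Å.

A: Does the ring angle at N3 open as the rings pass?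

B: The angle C9-N3-C7 reads 130° in the transition state, against 124° in the form it leaves and 124° in the form it reaches.

A: How tight do the passing contacts become?

B: Where C2 passes C10, the nearest approach is C8···H10 at 2.16 Å. Where C9 passes C1, the nearest approach is S6···F11 at 2.75 Å.

A: Does the chlorine-bearing ring stay still meanwhile?

B: The group joined through C2-C8 turns as well.

A: What was the model trained to reproduce?

B: The potential imitates ωB97M-V/def2-TZVPD.

A: Then give me the energies, starting with their reference.

B: Barriers start from the first minimum, as gas-phase electronic energy. The end lies at 0.2 kcal/mol against the start, which counts as level. Between the two forms the path crosses a barrier of 24.7 kcal/mol. The path was traced from one starting conformer.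

A: Was the other passage through the plane followed as well?

B: A second flat form, C2 beside C1, was left out.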